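At the reactant end of the path, before any bond has started to change, two separate molecules stand apart, and the reaction as drawn takes them to a single ring: `CC(=O)[N-:7]/[N+:6](C)=[N:3]/C(F)(F)F.CC(=O)[C:4]#[CH:5]>>CC(=O)[N:7]1[N:6](C)[N:3](C(F)(F)F)[C:4](C(C)=O)=[CH:5]1`.

The step drawn here, read from left to right, is a 1,3-dipolar cycloaddition of an azimine to an alkyne.

What does the azimine bring? The azimine `CC(=O)[N-:7]/[N+:6](C)=[N:3]/C(F)(F)F` is an open chain of three nitrogen atoms, N7, N6 and N3. N7 carries the negative formal charge and an acetyl group. The middle atom, N6, carries the positive formal charge and a methyl group, and it is joined to N3 by a double bond. N3 carries the trifluoromethyl group.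

What does the alkyne bring? The alkyne `[CH:5]#[C:4]C(C)=O` has a triple bond between C4 and C5. C4 carries an acetyl group, so the triple bond stands right next to a carbonyl carbon. C5 is the terminal carbon and carries a hydrogen atom.

Which atoms meet? The two outer atoms of the nitrogen chain go to the two carbons of the triple bond. N3 goes to C4, and N7 goes to C5. The new bonds are therefore N3-C4 and N7-C5, and these two bonds form in this step. As drawn, the nitrogen with the trifluoromethyl group ends up bonded to the carbon with the acetyl group, and the nitrogen with the other acetyl group ends up bonded to the carbon with the hydrogen atom.

What becomes of the bonds already present? Nothing in the drawing breaks. N3-N6 drops to a single bond. C4-C5, a triple bond in the alkyne, is a double bond in the product. N7-N6 is drawn as a single bond on both sides of the arrow. The two formal charges of the azimine are gone from the drawn product.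

What does the product look like? The product `CC(=O)[C:4]1=[CH:5][N:7](C(C)=O)[N:6](C)[N:3]1C(F)(F)F` has a five-membered ring, with three nitrogen atoms in a row and two carbon atoms joined by the double bond. Every group stays on the atom that carried it: acetyl on N7, methyl on N6, trifluoromethyl on N3, acetyl on C4, hydrogen on C5.

Between the two ends lies the saddle point, where the reacting atoms form a ring of five atoms. How far along the path does it lie?

How far a bond has come means the share that it has made of its change in Wiberg bond order between the path's two ends; energies are electronic, at B3LYP-D3(BJ)/def2-SVP, in the gas phase, counted from the complex of the two partners. 13.8 kcal/mol is the barrier, -59.8 kcal/mol the reaction energy. The saddle point has N3-C4 at 2.38 Å (bond order 0.22) and N7-C5 at 2.00 Å (bond order 0.39). There the two forming bonds have come 28% of their way on the mean; in its class, 158 steps computed alike, the median is 30% and eight of ten lie between 28% and 32%: this step lies at the lower edge of that span, within a point of its end. Cut in two at their median reaction energy, -51.5 kcal/mol, these steps stand so: the more downhill half has its saddle points at a median of 29%, the other half at 30%: within a point of each other: in this class the two halves do not part; this step is of the more downhill half. Its class beside two others computed alike, in the order of their median reaction energies; each gives that median and the median of how far the bonds have come at the saddle points: this step's class, 158 steps: -51.5 kcal/mol, 30%; a six-electron ring closure of a dienylketene to a cyclohexa-2,4-dienone, 94 steps: -28.2 kcal/mol, 28%; a loss of carbon dioxide from a 1,3,4-oxathiazol-2-one to a nitrile sulfide, 44 steps: +8.6 kcal/mol, 62%. Eight of ten or more of the steps of this step's class keep within 2 points of its median; allow for as much on a next step of the class.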